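Look at the ring in `Brc1ccccc1[C:6]1=[CH:2][C:9](=[O:10])[C:3](=[O:7])[O:8]1` and the groups around it. C3 and C9 are two carbonyl carbons bonded to each other, C3 bearing O7 and C9 bearing O10. C3 is also bonded to the ring oxygen O8, an ester link, and C9 is a ketone carbon next to C2. O8 reaches across to C6, the ring carbon that carries the ortho-bromophenyl group. C6 is double-bonded to C2, and C2 has one hydrogen. The whole change as drawn is `Brc1ccccc1[C:6]1=[CH:2][C:9](=[O:10])[C:3](=[O:7])[O:8]1>>Brc1ccccc1[C:6]([CH:2]=[C:9]=[O:10])=[O:8].[C-:3]#[O+:7]`. As drawn, from left to right, this step is a loss of carbon monoxide from a furan-2,3-dione to an alpha-oxoketene. The product side holds two molecules. One is the open chain `Brc1ccccc1[C:6]([CH:2]=[C:9]=[O:10])=[O:8]`, with C2 and its hydrogen between the ketone carbon C6 and the ketene carbon C9. The other is carbon monoxide, `[C-:3]#[O+:7]`, made of C3 and O7 alone and drawn with a formal negative charge on C3 and a formal positive charge on O7. Two bonds break, O8-C3 and C3-C9, and these are the two ring bonds of C3. No bond forms between atoms that were apart. O8-C6 rises to a double bond, with O8 now the ketone oxygen. C2-C6 drops to a single bond. C9-C2 rises to a double bond. C3-O7 rises to a triple bond. In this class one molecule becomes two; both reaction energies are differences between the separate, relaxed molecules of the two sides, product side less reactant side; a single level serves throughout, B3LYP-D3(BJ)/def2-SVP in the gas phase, for geometries and harmonic frequencies too; free energies are for ideal gases at 298.15 K, each species at 1 atm. The correction of this step is -15.8 kcal/mol: its reaction energy is 22.2 kcal/mol in electronic energy and 6.4 kcal/mol in free energy. One molecule ends as two, so vibration has turned into free motion: the entropy term alone comes to -12.9 kcal/mol; beside the entropy term stands -2.9 kcal/mol of zero-point energy and thermal enthalpy. Over all 8,144 computed steps in which one molecule becomes two, whatever their class, none larger than 24 non-hydrogen atoms, the corrections have their median at -15.1 kcal/mol; -17.1 kcal/mol to -13.3 kcal/mol holds four in five; so a step of no known class is estimated by its electronic reaction energy less 15.1 kcal/mol, with 2.0 kcal/mol as the margin. The margin is too narrow for some kinds of splitting, though, which take off about 18 kcal/mol. Set apart as this class, 350 counted steps show a median correction of -15.7 kcal/mol, with -16.2 kcal/mol to -14.9 kcal/mol for four in five; this step's own correction lies inside that range. The class's rule gives a further step's reaction energy in free energy as its electronic reaction energy less 15.7 kcal/mol, give or take 0.8 kcal/mol (how far that range reaches from its median); a margin here is on the correction alone, not on the reaction energy's own accuracy. The coarser rule, worked on this step, gives 7.1 kcal/mol where the calculation has 6.4 kcal/mol: 0.7 kcal/mol apart, inside the coarser rule's margin of 2.0 kcal/mol. The class's rule yields 22.2 kcal/mol less 15.7 kcal/mol, that is 6.5 kcal/mol, and leaves 0.1 kcal/mol to the computed 6.4 kcal/mol: inside the class's margin of 0.8 kcal/mol; here the class's rule comes nearer. On the same geometries the more reliable ωB97M-V/def2-TZVP gives this step an electronic reaction energy of +13.6 kcal/mol. In free energy that makes -2.2 kcal/mol, which is downhill, not uphill.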